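Question: for the splitting of `N#C/C(O)=C\O` into `C#CO` and `N#CO`, how does the computed barrier depend on the level at which the energy is evaluated?

Start with the structures as drawn, `N#[C:6]/[C:8](O)=[CH:7]\[OH:2]>>O[C:8]#[CH:7].N#[C:6][OH:2]`. C8 and C7 are joined by a double bond. C8 bears a hydroxyl group and the cyano group, whose carbon is C6. C7 bears a hydrogen and a hydroxyl group, whose oxygen is O2. The products keep the nitrogen on C6 and the other hydroxyl group on C8. O2 ends up on C6, so the bond O2-C6 forms. The cyano carbon leaves its place, and C8-C6 breaks. The hydroxyl oxygen leaves its carbon, and C7-O2 breaks. What remains between C8 and C7 is drawn as a triple bond in the hydroxy alkyne. At the saddle point the reacting atoms C6, C8, C7 and O2 form a ring of four atoms.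

The saddle point and the minima on both sides were optimised at B3LYP-D3(BJ)/def2-SVP in the gas phase; every other level is a single point on those structures. A convention is needed here: what follows is electronic energy at B3LYP-D3(BJ)/def2-SVP in the gas phase wherever nothing else is named, with each barrier counted from the minimum at the reactant end of the path.

What does the dispersion term do to the barrier? What does each of the two triple-zeta levels do to it? How high is the barrier at each level?

For the dispersion term, at B3LYP-D3(BJ)/def2-SVP, in electronic energy, the D3(BJ) dispersion term moves the barrier, counted from the minimum at the reactant end of the path, by 0.6 kcal/mol, which counts as about the same. Turning to the next level in the series, in electronic energy in the gas phase, the change from B3LYP-D3(BJ)/def2-SVP to M06-2X/def2-TZVP//B3LYP-D3(BJ)/def2-SVP raises the barrier, counted from the minimum at the reactant end of the path, by 7.4 kcal/mol. For the remaining level, in electronic energy in the gas phase, the change from B3LYP-D3(BJ)/def2-SVP to ωB97M-V/def2-TZVP//B3LYP-D3(BJ)/def2-SVP raises the barrier, counted from the minimum at the reactant end of the path, by 4.1 kcal/mol.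

Now the barriers themselves, in the same order of levels: keeping the structures of the saddle point and of the minima on both sides as B3LYP-D3(BJ)/def2-SVP gave them, the barrier in electronic energy above the minimum at the reactant end of the path in the gas phase is 87.9 kcal/mol at B3LYP-D3(BJ)/def2-SVP, 88.5 kcal/mol at B3LYP/def2-SVP, 95.3 kcal/mol at M06-2X/def2-TZVP and 92.0 kcal/mol at ωB97M-V/def2-TZVP.

The reaction energies belong in a paragraph of their own. The optimisation level yields a 44.8 kcal/mol reaction energy in electronic energy between the minima at the two ends of the path at B3LYP-D3(BJ)/def2-SVP in the gas phase. With the dispersion term left out, the result is a 42.9 kcal/mol reaction energy in electronic energy between the minima at the two ends of the path at B3LYP/def2-SVP//B3LYP-D3(BJ)/def2-SVP in the gas phase. The third level in the series has a 42.0 kcal/mol reaction energy in electronic energy between the minima at the two ends of the path at M06-2X/def2-TZVP//B3LYP-D3(BJ)/def2-SVP in the gas phase. The fourth comes out with a 44.0 kcal/mol reaction energy in electronic energy between the minima at the two ends of the path at ωB97M-V/def2-TZVP//B3LYP-D3(BJ)/def2-SVP in the gas phase.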